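`[CH:9]#[N+:4][NH-:8].COc1cccc([C:2]#[CH:3])c1`

Notes to self on this step. On one partner, C2 carries the aryl ring, whose methoxy group sits meta to the alkyne, and C3 is the terminal alkyne carbon with its hydrogen. On the other partner, C9 bears one hydrogen, N8 bears one hydrogen and the formal negative charge, and N4 sits between them with the formal positive charge. As drawn: `[CH:9]#[N+:4][NH-:8].COc1cccc([C:2]#[CH:3])c1>>COc1cccc(-[c:2]2[cH:9][n:4][nH:8][cH:3]2)c1`. The step drawn here, read from left to right, is a 1,3-dipolar cycloaddition of a nitrile imine to an alkyne. Two bonds form, C9-C2 and N8-C3, and the product as drawn has a ring of five atoms: C2, C9, N4, N8 and C3.

The forecaster reasoned that the unsubstituted dipole should be highly reactive, with a small orbital gap to the alkyne. It thought the pairing of C9 with the aryl-bearing C2 should be the less favoured orientation. The forecaster judged that the meta methoxy group would do little to the alkyne's frontier orbitals, and that the phenyl ring should give some conjugative help at C2. For the overall change, the forecaster reasoned that trading the pi systems of both partners for two new sigma bonds and an aromatic ring should run strongly downhill. It expected the conjugation lost between aryl ring and alkyne to be repaid by the new ring.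

Now the energies. What follows is electronic energy at ωB97M-V/def2-TZVP on geometries from B3LYP-D3(BJ)/def2-SVP in the gas phase, with each barrier counted from the separated molecules, wherever nothing else is named. The calculation arrives at a 9.8 kcal/mol barrier in electronic energy above the separated molecules at ωB97M-V/def2-TZVP//B3LYP-D3(BJ)/def2-SVP in the gas phase. The blind forecast of 12.5 kcal/mol for the barrier in electronic energy above the separated molecules at ωB97M-V/def2-TZVP//B3LYP-D3(BJ)/def2-SVP in the gas phase proved 2.7 kcal/mol too high.

So where does the count start? The partners also form a complex, and that minimum is a starting point of its own, with a 13.5 kcal/mol barrier in electronic energy above the complex of the two partners at ωB97M-V/def2-TZVP//B3LYP-D3(BJ)/def2-SVP in the gas phase. Counted from the complex of the two partners the barrier in electronic energy at B3LYP-D3(BJ)/def2-SVP in the gas phase is 4.7 kcal/mol higher than counted from the separated molecules. Keep basis-set superposition in mind: with a double-zeta basis, partners that sit close use each other's basis functions, so the complex and the saddle point both come out a few kcal/mol too low relative to the separated molecules.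

Next question: what happens when the method changes and the structures stay put? On the geometries optimised at B3LYP-D3(BJ)/def2-SVP, the saddle point's and those of the minima on both sides, the barrier in electronic energy above the separated molecules in the gas phase comes to 7.4 kcal/mol at B3LYP-D3(BJ)/def2-SVP, 8.4 kcal/mol at M06-2X/6-31G(d), 6.6 kcal/mol at PBE0-D3(BJ)/def2-SVP and 9.8 kcal/mol at ωB97M-V/def2-TZVP. Each shift is taken against the level of the geometry. In electronic energy in the gas phase, the change from B3LYP-D3(BJ)/def2-SVP to M06-2X/6-31G(d)//B3LYP-D3(BJ)/def2-SVP moves the barrier, counted from the separated molecules, by 1.0 kcal/mol: the two values count as about the same. In electronic energy in the gas phase, the change from B3LYP-D3(BJ)/def2-SVP to PBE0-D3(BJ)/def2-SVP//B3LYP-D3(BJ)/def2-SVP moves the barrier, counted from the separated molecules, by 0.8 kcal/mol: the two values count as about the same.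

Continuum media come last, with two models for each of two media. The barrier, counted from the separated molecules, rises by 2.2 kcal/mol on the way from the gas phase into a conductor-like polarizable continuum model of acetonitrile, at B3LYP-D3(BJ)/def2-SVP, in electronic energy, and the barrier, counted from the separated molecules, rises by 1.3 kcal/mol on the way from the gas phase into the SMD (solvation model based on density) continuum model of acetonitrile, at B3LYP-D3(BJ)/def2-SVP, in electronic energy. For the second medium, the barrier, counted from the separated molecules, rises by 1.3 kcal/mol on the way from the gas phase into a conductor-like polarizable continuum model of toluene, at B3LYP-D3(BJ)/def2-SVP, in electronic energy, and the barrier, counted from the separated molecules, moves by 0.6 kcal/mol on the way from the gas phase into the SMD (solvation model based on density) continuum model of toluene, at B3LYP-D3(BJ)/def2-SVP, in electronic energy: the two values count as about the same.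

Now for where the step leads. The step has a reaction energy of -110.4 kcal/mol in electronic energy between the separate, relaxed molecules of the two sides at ωB97M-V/def2-TZVP//B3LYP-D3(BJ)/def2-SVP in the gas phase. The blind forecast of -77.0 kcal/mol for the reaction energy in electronic energy between the separate, relaxed molecules of the two sides at ωB97M-V/def2-TZVP//B3LYP-D3(BJ)/def2-SVP in the gas phase proved 33.4 kcal/mol too high. The path shows a reaction energy of -106.8 kcal/mol in electronic energy between the minima at the two ends of the path at ωB97M-V/def2-TZVP//B3LYP-D3(BJ)/def2-SVP in the gas phase.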